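`FC(F)(F)[C:1]#[N+:6][O-:2].CN(C)C(=O)[C:7]#[N:9]`

What does it take to make C1-N9 and O2-C7, and what becomes of N6-O2, C1-N6 and N9-C7? Read it off the reaction as drawn: `FC(F)(F)[C:1]#[N+:6][O-:2].CN(C)C(=O)[C:7]#[N:9]>>CN(C)C(=O)[c:7]1[o:2][n:6][c:1](C(F)(F)F)[n:9]1`. As drawn, from left to right, this step is a 1,3-dipolar cycloaddition of a nitrile oxide to a nitrile.

Start with the left-hand partner, the nitrile oxide `[O-:2][N+:6]#[C:1]C(F)(F)F`. Follow its chain of atoms: the trifluoromethyl group is attached to C1, C1 is joined to N6 by a triple bond, and N6 is joined to O2. N6 carries the formal plus charge and O2 the formal minus charge. Now take the other partner, the nitrile `CN(C)C(=O)[C:7]#[N:9]`. You find a triple bond between C7 and N9, and C7 also bears the dimethylamide group through its carbonyl carbon. N9 is the end of the molecule and bears no substituent.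

Which end meets which? The labels tell you: C1 of the nitrile oxide meets N9 of the nitrile, and O2 meets C7. So two bonds form, C1-N9 and O2-C7. What happens to the other three? None of them breaks: N6-O2, C1-N6 and N9-C7 all remain as bonds between the same atoms. At the saddle point the reacting atoms C1, N6, O2, C7 and N9 form a ring of five atoms.

And the product? It is `CN(C)C(=O)[c:7]1[n:9][c:1](C(F)(F)F)[n:6][o:2]1`, with a new five-membered oxadiazole ring and the formal charges gone. In that ring C1 bears the trifluoromethyl group and C7 bears the dimethylamide group.

Electronic energies in the gas phase, barriers from the separated molecules; both levels on geometries from B3LYP-D3(BJ)/def2-SVP. This step's barrier reads 8.6 kcal/mol at B3LYP-D3(BJ)/def2-SVP and 12.4 kcal/mol at ωB97M-V/def2-TZVP, a move by +3.8 kcal/mol. For that change the class's median is +3.8 kcal/mol over 56 steps computed alike; eight of ten lie between +3.1 kcal/mol and +4.5 kcal/mol; this step lies inside that span. The barrier at B3LYP-D3(BJ)/def2-SVP with the class's median added came within 0.7 kcal/mol of the barrier at ωB97M-V/def2-TZVP in eight of ten or more of these steps: allow for as much on a next step of the class. For this step the sum is 12.4 kcal/mol and the barrier at ωB97M-V/def2-TZVP 12.4 kcal/mol: 0.0 kcal/mol apart, within the allowance; with nothing added the two barriers lie 3.8 kcal/mol apart; this step is itself among the 56 steps counted.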